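`CC(C)[C:2](=[O:9])[N:5](C)[Si:7](C)(C)C>>CC(C)/[C:2]([O:9][Si:7](C)(C)C)=[N:5]\C`

`C[N:5]([CH:2]=[O:9])[Si:7](C)(C)C>>C/[N:5]=[CH:2]/[O:9][Si:7](C)(C)C`

The pair shown is made of two reactions of a single class: from left to right as drawn, a 1,3-shift of a silyl group from nitrogen to oxygen each time.

One group separates the two structures: the isopropyl member has an isopropyl group on C2 where the hydrogen member has a hydrogen atom. The left-hand side of each reaction is a single amide molecule, with C2 double-bonded to O9 and single-bonded to N5, and with N5 carrying a methyl group and, through Si7, the trimethylsilyl group. The right-hand side is also a single molecule, an isomer of the left-hand one, with the trimethylsilyl group on O9. In both members, the Si7-O9 bond forms and the Si7-N5 bond breaks. In the same drawing, N5-C2 rises to a double bond and C2-O9 drops to a single bond. The changed group stands on C2 on both sides of each reaction. It therefore sits on an atom whose drawn bonds change, and that atom is bonded directly to N5 and O9. One atom separates Si7 from C2 on each side: N5 on the left-hand side and O9 on the right-hand side.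

Reaction energies are ranked with their signs, the more negative being the lower, and not ranked at 1.0 kcal/mol or less apart; the four numbers rest on the structures optimised at B3LYP-D3(BJ)/def2-SVP; one definition serves both members: right-hand side less left-hand side, taken between the reactant and the product, each at its lowest located minimum; what is compared throughout is the electronic reaction energy in the gas phase.

Taken at M06-2X/def2-TZVP, the reaction energy is 2.0 kcal/mol in the isopropyl member's case and 0.9 kcal/mol in the hydrogen member's: the hydrogen member is lower in reaction energy by 1.1 kcal/mol.

The reaction energies at ωB97M-V/def2-TZVP are 2.5 kcal/mol (the isopropyl member) and 1.6 kcal/mol (the hydrogen member); with a difference of 0.9 kcal/mol no lower member is named.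

Subtracting the isopropyl member's reaction energy from the hydrogen member's gives the energy of a formal exchange: the hydrogen member's reaction forwards, the isopropyl member's backwards.

The step from M06-2X/def2-TZVP to ωB97M-V/def2-TZVP changes the reaction energy of the isopropyl member by +0.5 kcal/mol and that of the hydrogen member by +0.7 kcal/mol; the difference between the two changes by 0.2 kcal/mol, from -1.1 kcal/mol to -0.9 kcal/mol.

Within the class (244 counted pairs from 171 reactions), this change of level shifts a reaction energy by 0.9 kcal/mol and the difference within a pair by 0.1 kcal/mol, median sizes; in eight pairs out of ten the difference changes by at most 0.4 kcal/mol; a lower member can be named at M06-2X/def2-TZVP in 109 pairs: at ωB97M-V/def2-TZVP the same member is lower in 93, the other in none, and the call is too close in 16; this pair was itself counted.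

For a pair of the class that was not counted, the difference at M06-2X/def2-TZVP is kept as the estimate at ωB97M-V/def2-TZVP, with 0.4 kcal/mol either way covering eight cases out of ten; of the 109 ranked pairs the ranking survives in 93; the 0.1 kcal/mol of a difference compares with 0.9 kcal/mol for a reaction energy on its own: at least double; the counts compare one setting with the other and give no verdict on either level.

This pair: a change of 0.2 kcal/mol in the difference, within the 0.4 kcal/mol that covers eight pairs in ten; at M06-2X/def2-TZVP the lower reaction energy belongs to the hydrogen member; at ωB97M-V/def2-TZVP the call is too close.

How often such an estimate holds was counted on some computed cases of the class; for further cases it may hold less often.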